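`N[c:7]1[n:4][nH:1][cH:3][cH:6]1`

The bonds that change in this case lie around a ring of three atoms, N1, C3 and N4, which closes inside the five-membered ring of the starting heterocycle. In `N[c:7]1[n:4][nH:1][cH:3][cH:6]1` the two nitrogens N1 and N4 are already neighbours, and C3 is bonded to N1; the product `N[C:7]1=[CH:6][C@@H:3]2[N:4]1[NH:1]2` adds a direct link across the ring, and N4-C3 forms. The result is a bicycle in which the three-membered ring shares N4 and C3 with a four-membered ring made of N4, C3, C6 and C7. The whole step for the amino member reads `N[c:7]1[n:4][nH:1][cH:3][cH:6]1>>N[C:7]1=[CH:6][C@@H:3]2[N:4]1[NH:1]2`.

The second member, `CN[c:7]1[n:4][nH:1][cH:3][cH:6]1`, differs in one respect only. The exocyclic nitrogen on C7 carries a methyl group in place of a hydrogen, and the step becomes `CN[c:7]1[n:4][nH:1][cH:3][cH:6]1>>CN[C:7]1=[CH:6][C@@H:3]2[N:4]1[NH:1]2`. C7 is itself no end of the new bond. It is bonded to N4, which is one end of that bond, and the methyl group stands two atoms further out from C7, beyond the exocyclic nitrogen.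

What does a change at that distance do to the height of the barrier? How far has the new bond come at each transition state? Where does each step end in energy?

On conventions, the level is ωB97M-V/def2-TZVP//B3LYP-D3(BJ)/def2-SVP in the gas phase and the energies are given in electronic energy, unless something else is named; a barrier is counted from the minimum at the reactant end of the path. For the first question, the calculation gives that from the amino member to the methylamino member the barrier in electronic energy above the minimum at the reactant end of the path at ωB97M-V/def2-TZVP//B3LYP-D3(BJ)/def2-SVP in the gas phase goes down by 1.7 kcal/mol, from 99.6 kcal/mol to 97.9 kcal/mol.

The transition states are taken up next, one member beside the other. N4-C3 is the only bond drawn as new, and N4 is the reacting atom next to the substituted carbon. N4-C3 is therefore the bond to ask about. For what is meant by progress, bond orders are Wiberg bond orders in the IAO basis, at B3LYP-D3(BJ)/def2-SVP. By this gauge, the calculation finds that the share of its change in bond order that N4-C3 has made at the transition state of the amino member, 42%, and that at the transition state of the methylamino member, 42%, are about the same. On the position of the saddle point along the path, the transition state is central in both members.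

There remains the end of the step, the bicyclic minimum with its two small rings. Between the two ends of the path, the calculation gives that the reaction energy in electronic energy between the minima at the two ends of the path at ωB97M-V/def2-TZVP//B3LYP-D3(BJ)/def2-SVP in the gas phase for the methylamino member, 74.6 kcal/mol, is lower than that for the amino member, 76.3 kcal/mol.

The barriers can also be taken from the method that supplied the geometries. There the calculation yields a barrier for the amino member of 103.7 kcal/mol in electronic energy above the minimum at the reactant end of the path at B3LYP-D3(BJ)/def2-SVP in the gas phase. The corresponding result for the other reactant is a barrier for the methylamino member of 102.3 kcal/mol in electronic energy above the minimum at the reactant end of the path at B3LYP-D3(BJ)/def2-SVP in the gas phase.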